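Question: what sits on the reacting atoms of this step, and which bonds change between them? Read off `FC(F)(F)[C:9]([CH:2]=[C:8]=[O:3])=[O:4].Cl[C:1]#[CH:10]>>FC(F)(F)[c:9]1[cH:2][c:8](=[O:3])[c:1](Cl)[cH:10][o:4]1`, a trifluoromethyl group sits on C9, the carbonyl carbon bearing O4, and C9 is joined to C2, which carries one hydrogen and belongs to the ketene unit of C2, C8 and O3. As drawn, from left to right, this step is a [4+2] cycloaddition of an alpha-oxoketene with an alkyne to a 4H-pyran-4-one. In the alpha-oxoketene the atoms O4, C9, C2 and C8 form an open chain, and its two ends, O4 and C8, receive the new bonds. In the alkyne, C1 bears the chlorine and C10 bears one hydrogen. O4-C10 forms, joining the carbonyl oxygen to the hydrogen-bearing alkyne carbon. C8-C1 forms, joining the ketene carbon to the chlorine-bearing alkyne carbon. Within the chain, O4-C9 drops to a single bond, C2-C8 drops to a single bond, and C9-C2 rises to a double bond. C10-C1, a triple bond in the alkyne, is a double bond in the product. The product is a six-membered ring in which O4 stands between C9 and C10, and the carbonyl carbon C8 stands between C2 and C1. The barriers told here are electronic energies, all at B3LYP-D3(BJ)/def2-SVP; each barrier stands above the separated molecules; no structure was relaxed in a solvent model: each such model acts on the gas-phase geometries as they are. From the gas phase to a conductor-like polarizable continuum model of toluene this step's barrier goes from 17.0 kcal/mol to 18.5 kcal/mol: the change of medium shifts the barrier by +1.5 kcal/mol. Among the steps counted for the class, 277 in all, a median shift of +1.4 kcal/mol is found, and a span of +0.8 kcal/mol to +1.8 kcal/mol for eight of ten; this step is one of the counted; it lies within that span. With a further step of the class in view, the barrier in the gas phase plus 1.4 kcal/mol serves as the estimate of the one in the conductor-like model of toluene, the margin being 0.6 kcal/mol (so far does the span reach from its median); the margin is as wide as the shift scatters in the class and says nothing of a model's accuracy. On the present step 17.0 kcal/mol plus 1.4 kcal/mol comes out at 18.4 kcal/mol, and the calculation in the conductor-like model of toluene has 18.5 kcal/mol, and that leaves 0.1 kcal/mol, inside the margin; had nothing been added, 1.5 kcal/mol would lie between the two. With the geometries unchanged, a better level, ωB97M-V/def2-TZVP, gives this step a gas-phase barrier of 25.0 kcal/mol.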